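Let me read the drawing before anything else. The reactant is `[H]/N=[C:9](/C)[C:6](=[O:1])/[CH:7]=[CH:8]/N`. C9 is an imine carbon and carries a methyl group. It is bonded to the carbonyl carbon C6, which bears O1. From C6 the chain runs on through C7 to C8, and C8 carries an amino group. The product is `[H]/N=[C:9](/C)[C@@H:8](N)[CH:7]=[C:6]=[O:1]`. There C9 sits on C8, and C8 is now a saturated stereocentre that still holds its amino group. C6 keeps only C7 and O1 as neighbours.

I list the changes. C9-C8 forms. C6-C9 breaks. In the drawing C6-C7 rises to a double bond and C7-C8 drops to a single bond. So the imine-bearing carbon moves along the chain from one end of a three-carbon unit to the other. C6, C7, C8 and C9 make a ring of four atoms at the transition state, and O1 lies outside it.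

What would one expect with no numbers at hand? The forecaster mistakenly reasoned that the amino nitrogen pushes electron density onto C8 and makes it the nucleophilic end, when in fact the nitrogen makes C7 the nucleophilic end of this double bond. The forecaster thought that C9 should be electrophilic. It reasoned that C8 would therefore reach across and start bonding to C9 while C9 was still attached to C6. The forecaster concluded that the new bond would change ahead of the old one, and that the path would run in two stages through one saddle. The forecaster argued that a shift through so tight a ring should be costly. It reasoned that exchanging the conjugated reactant for a ketene and an isolated imine should leave the product above the reactant, so the transition state was expected to be late.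

Now I walk the path. I fix my conventions: what follows is electronic energy at B3LYP-D3(BJ)/def2-SVP in the gas phase wherever nothing else is named, with each barrier counted from the minimum at the reactant end of the path. And for the bonds, the bond orders are of Wiberg's kind, in the IAO basis.

I stop on the reactant side of the top and look at the two bonds to C9. In the calculation, at 25% of the stretch of the path in which the bonds change the electronic energy at B3LYP-D3(BJ)/def2-SVP in the gas phase is 58.7 kcal/mol above the minimum at the reactant end of the path, with C9-C8 at 2.24 Å (bond order 0.13), C6-C9 at 1.80 Å (0.69).

Where is the top? The transition state lies at 43% of the stretch of the path in which the bonds change. The climb to it is a barrier in electronic energy above the minimum at the reactant end of the path at B3LYP-D3(BJ)/def2-SVP in the gas phase that comes to 65.5 kcal/mol. Beside it stands the single-point value on the same geometry, a barrier in electronic energy above the minimum at the reactant end of the path at ωB97M-V/def2-TZVP//B3LYP-D3(BJ)/def2-SVP in the gas phase that comes to 67.7 kcal/mol. On the height, the blind forecast of 42.0 kcal/mol for the barrier in electronic energy above the minimum at the reactant end of the path at B3LYP-D3(BJ)/def2-SVP in the gas phase was 23.5 kcal/mol too low. The blind forecast that the transition state would be late does not hold: judged by how far the bond changes have come, the transition state is central.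

Next question: how do the two bonds share the stretch? For the bond being made, C9-C8 is half changed at 52% of the stretch of the path in which the bonds change. For the bond being given up, C6-C9 is half changed at 40% of that stretch. As to the sequence, the blind forecast that C9-C8 would change before C6-C9 along the path has the numbers leaning against it: they put C6-C9 ahead, though not by enough on every measure for a firm call. Regarding the form of the path, the forecast that the path would run in two stages does not hold: the path has a single stage.

I go to the far end of the stretch and look at C9 and its two partners once more. The computed path shows that at 100% of the stretch of the path in which the bonds change the electronic energy at B3LYP-D3(BJ)/def2-SVP in the gas phase is 30.8 kcal/mol above the minimum at the reactant end of the path, with C9-C8 at 1.68 Å (bond order 0.88), C6-C9 at 2.43 Å (0.03).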